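On seeing `CN(C)C(=O)[CH:7]=[N+:5]=[N-:8].FC(F)(F)C[C:3]#[CH:9]>>CN(C)C(=O)[C@H:7]1[N:5]=[N:8][CH:9]=[C:3]1CC(F)(F)F`, the forecaster thought that two deactivated molecules were about to meet. The step drawn here, read from left to right, is a 1,3-dipolar cycloaddition of a diazo compound to an alkyne. Partner A is `CN(C)C(=O)[CH:7]=[N+:5]=[N-:8]`, which bears N5, C7 and N8, and partner B is `[CH:9]#[C:3]CC(F)(F)F`, which bears C3 and C9.

Read off the drawing, two bonds form, C7-C3 and N8-C9, and a ring of five atoms closes through C7, N5, N8, C9 and C3. N5 sits between C7 and N8 in the diazo unit, so the two ends of that unit are C7 and N8. The alkyne offers its two carbons, C3 and C9, of which C9 is the terminal one. C7 carries the dimethylamide group and one hydrogen, C3 carries the trifluoroethyl group, and C9 carries a hydrogen. In the drawn product C7-N5 drops to a single bond, and C3-C9 stands as a double bond where the alkyne had a triple bond.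

How high should the climb be? The forecaster reasoned that the dimethylamide group on C7 would withdraw electron density by conjugation and make the diazo carbon a weaker nucleophile. It reasoned that the trifluoroethyl group on C3 would withdraw electron density inductively and leave the alkyne less rich in electrons. The forecaster concluded that both partners would be deactivated toward each other. It argued that no catalyst and no strong pairing of donor and acceptor would help the barrier.

What should the transition state look like? The forecaster pictured an early transition state with the product geometry only partly developed. Both forming bonds should still be long at that point. The forecaster expected C7-C3 to be the more advanced of the two because it would join the softest and most polarizable termini. It expected N8-C9 to lag and to stand at the greater length.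

Now to the calculation, starting with the shape of the path. The path runs in one stage, and the saddle point on it has a single imaginary frequency of 477i cm-1. Of the stretching of the two forming bonds in the imaginary mode, C7-C3 makes up 60%.

Where do the forming bonds stand at that saddle point? The optimised product has a C7-C3 distance of 1.50 Å at the product end of the path. The saddle point itself has a C7-C3 distance of 2.27 Å at the transition state. The forecast of 2.25 Å for C7-C3 proved 0.02 Å too short, which counts as a hit. For the other new bond, the product has an N8-C9 distance of 1.42 Å at the product end of the path. The optimised saddle point shows an N8-C9 distance of 2.24 Å at the transition state. The forecast of 2.50 Å for N8-C9 proved 0.26 Å too long.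

Length is one measure of a bond, and its computed order is another. The charges are IAO charges and the bond orders are of Wiberg's kind, in the IAO basis, at B3LYP-D3(BJ)/def2-SVP. Among the bonds the drawing already holds, the saddle point has C7-N5 with a bond order of 1.28 at the transition state, C3-C9 with a bond order of 2.55 and N5-N8 with a bond order of 2.28. The two new bonds are read next. The bond order of C7-C3 at the transition state, 0.29, and that of N8-C9, 0.29, are about the same. C7-C3 stands at 29% of its change in bond order at the transition state, and N8-C9 stands at 26% of its change in bond order. The two forming bonds have made 27% of their change in bond order on average. The blind forecast that the transition state would be early holds: this is an early transition state.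

Which pairing of frontier orbitals lies closer in energy, and does charge cross between the partners at the saddle point? The gap from the HOMO of partner A to the LUMO of partner B at B3LYP-D3(BJ)/def2-SVP, 7.0 eV, is larger than the gap from the HOMO of partner B to the LUMO of partner A at B3LYP-D3(BJ)/def2-SVP, 6.0 eV. On the charge count, partner A has given up 0.08 e of charge at the transition state, and partner B has taken up 0.08 e of charge at the transition state. The atom C7 carries a charge of -0.29 e on C7 at the reactant end of the path and a charge of -0.18 e on C7 at the transition state. The atom N8 carries a charge of -0.10 e on N8 at the reactant end of the path and a charge of -0.07 e on N8 at the transition state.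

What does it cost to distort the two partners into this geometry, and what comes back? Unless the sentence names something else, read every energy as electronic energy at M06-2X/def2-TZVP on geometries from B3LYP-D3(BJ)/def2-SVP in the gas phase and every barrier as measured from the separated molecules. The electronic distortion energy of partner B at B3LYP-D3(BJ)/def2-SVP in the gas phase, 11.4 kcal/mol, is smaller than that of partner A, 23.2 kcal/mol. Set against that stands an electronic interaction energy of -22.0 kcal/mol between the two distorted partners at the transition state at B3LYP-D3(BJ)/def2-SVP in the gas phase. The 23.2 kcal/mol of electronic energy to distort partner A, the 11.4 kcal/mol of electronic energy to distort partner B and the electronic interaction energy of -22.0 kcal/mol between them add up to the barrier of 12.6 kcal/mol in electronic energy above the separated molecules at B3LYP-D3(BJ)/def2-SVP in the gas phase.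

For the step as a whole the calculation gives a reaction energy of -48.2 kcal/mol at M06-2X/def2-TZVP//B3LYP-D3(BJ)/def2-SVP in the gas phase, in electronic energy, between the separate, relaxed molecules of the two sides. The last energy to set down is the barrier itself. The step faces a 21.1 kcal/mol barrier at M06-2X/def2-TZVP//B3LYP-D3(BJ)/def2-SVP in the gas phase, in electronic energy, above the separated molecules. The blind forecast of 18.0 kcal/mol for the barrier in electronic energy above the separated molecules at M06-2X/def2-TZVP//B3LYP-D3(BJ)/def2-SVP in the gas phase proved 3.1 kcal/mol too low.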